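On seeing the two structures the forecaster thought of one question: which ends should meet? The step as drawn is `Clc1ccccc1[N:1]=[N+:4]=[N-:9].FC(F)(F)[C:7]#[C:2]C(F)(F)F>>FC(F)(F)[c:7]1[n:1](-c2ccccc2Cl)[n:4][n:9][c:2]1C(F)(F)F`. The step drawn here, read from left to right, is a 1,3-dipolar cycloaddition of an azide to an alkyne. Partner A is `[N-:9]=[N+:4]=[N:1]c1ccccc1Cl`, which bears N1, N4 and N9, and partner B is `FC(F)(F)[C:7]#[C:2]C(F)(F)F`, which bears C2 and C7.

The drawing settles the connections. N1 bears the benzene ring, and the chlorine sits on the ring carbon next to the one joined to N1. N9 is the terminal nitrogen of the chain N1, N4, N9. C2 and C7 are the two carbons of the triple bond, and each carries a trifluoromethyl group. The two ends of partner B look alike. Two bonds form, N1-C7 and N9-C2, and they close a five-membered ring of N1, N4, N9, C2 and C7. The chlorophenyl ring stays on N1, and each of the two ring carbons keeps its trifluoromethyl group.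

What would the climb to the saddle point cost? The forecaster reasoned that the two trifluoromethyl groups would make the alkyne electron-poor and lower the barrier. It reasoned that the loss of the alkyne's linear shape and the distortion of the azide would still cost energy.

What would the saddle point look like? The forecaster judged that both forming bonds would be long. It thought that the aryl group and its ortho chlorine would stretch N1-C7 beyond N9-C2. The forecaster argued that long forming bonds and an exothermic ring closure would place the transition state early on the path.

Take the forming bonds at the saddle point. The optimised structure has an N1-C7 distance of 2.18 Å at the transition state. The forecast of 2.30 Å for N1-C7 was 0.12 Å too long, which counts as a hit. At the other end of the azide the same structure has an N9-C2 distance of 2.16 Å. The forecast of 2.18 Å for N9-C2 was 0.02 Å too long, which counts as a hit. Side by side, N1-C7 at the transition state, 2.18 Å, and N9-C2, 2.16 Å, are about the same. The closed ring has an N1-C7 distance of 1.36 Å at the product end of the path and an N9-C2 distance of 1.36 Å.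

How far have the bonds come at the saddle point? Here by bond order is meant the Wiberg bond order in the IAO basis, by charge the IAO charge, at B3LYP-D3(BJ)/def2-SVP. The new bonds stand at a bond order of 0.26 for N1-C7 at the transition state and a bond order of 0.28 for N9-C2. Of the bonds already present in the partners, the computed structure has a bond order of 2.16 for N4-N9 and a bond order of 2.47 for C7-C2. The two forming bonds have made 21% of their change in bond order on average. The pair has a synchronicity of 1.00 at the transition state, and N9-C2 and N1-C7 are about equally far along at the transition state. The path runs in one stage. The blind forecast that the transition state would be early holds: the saddle point is early.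

What happens to the charges on the reacting atoms? N1 carries -0.25 e on N1 at the reactant end of the path and then -0.17 e on N1 at the transition state. N9 carries -0.16 e on N9 at the reactant end of the path and then -0.12 e on N9 at the transition state. On the carbon side, C7 has -0.04 e on C7 at the reactant end of the path and then -0.06 e on C7 at the transition state. Its neighbour C2 has -0.03 e on C2 at the reactant end of the path and then -0.08 e on C2 at the transition state.

Which pair of frontier orbitals stands nearer in energy? On its own, partner A has the HOMO of partner A at -6.4 eV at B3LYP-D3(BJ)/def2-SVP and the LUMO of partner A at -1.3 eV at B3LYP-D3(BJ)/def2-SVP. Partner B, on its own, has the HOMO of partner B at -9.6 eV at B3LYP-D3(BJ)/def2-SVP and the LUMO of partner B at -1.3 eV at B3LYP-D3(BJ)/def2-SVP. The gap from the HOMO of partner B to the LUMO of partner A at B3LYP-D3(BJ)/def2-SVP, 8.3 eV, is larger than the gap from the HOMO of partner A to the LUMO of partner B at B3LYP-D3(BJ)/def2-SVP, 5.1 eV.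

The remaining question is the energy. For this step, energies are given in electronic energy at ωB97M-V/def2-TZVP//B3LYP-D3(BJ)/def2-SVP in the gas phase and a barrier is counted from the separated molecules, unless something else is named. The two sides of the step lie apart by a -79.4 kcal/mol reaction energy at ωB97M-V/def2-TZVP//B3LYP-D3(BJ)/def2-SVP in the gas phase, in electronic energy, between the separate, relaxed molecules of the two sides. The climb to the saddle point comes out as a barrier of 10.9 kcal/mol at ωB97M-V/def2-TZVP//B3LYP-D3(BJ)/def2-SVP in the gas phase, in electronic energy, above the separated molecules. The blind forecast of 18.5 kcal/mol for the barrier in electronic energy above the separated molecules at ωB97M-V/def2-TZVP//B3LYP-D3(BJ)/def2-SVP in the gas phase was 7.6 kcal/mol too high.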